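A: Here is the step as drawn: `CS[C:9](=[S:4])[O:6][c:1]1ccccc1C(F)(F)F>>CS[C:9]([S:4][c:1]1ccccc1C(F)(F)F)=[O:6]`. C1-S4 has to form and C1-O6 has to break, which carries the aryl ring across from O6 to S4.

B: And what happens at C9?

A: C9 stays bonded to both O6 and S4, and it keeps its methylthio group. O6-C9 rises to a double bond and C9-S4 drops to a single bond. The trifluoromethyl group stands on the ring carbon next to C1 and stays there.

B: What do we call this step?

A: The step drawn here, read from left to right, is a 1,3 shift of an aryl group from oxygen to sulfur in O-aryl thiono compounds.

B: Two questions, then. How high is the saddle point between these two structures? And what does "the barrier" mean when several numbers can be quoted for that one point: from where is it counted, and with which method?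

A: We need a convention for that. For a start, energies are given in electronic energy at ωB97M-V/def2-TZVP//B3LYP-D3(BJ)/def2-SVP in the gas phase and a barrier is counted from the reactant at its lowest located minimum, unless something else is named.

B: Then give me the height.

A: The calculation finds a barrier that comes to 40.9 kcal/mol above the reactant at its lowest located minimum, in electronic energy at ωB97M-V/def2-TZVP//B3LYP-D3(BJ)/def2-SVP in the gas phase.

B: That zero is the reactant at its lowest located minimum. The path itself also starts from a minimum. What does a count from that point give?

A: The path shows a barrier that comes to 40.9 kcal/mol above the minimum at the reactant end of the path, in electronic energy at ωB97M-V/def2-TZVP//B3LYP-D3(BJ)/def2-SVP in the gas phase.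

B: Now keep the structures and change the method. What does each level give?

A: With the saddle point and the minima on both sides kept as optimised at B3LYP-D3(BJ)/def2-SVP, the barrier in electronic energy above the reactant at its lowest located minimum in the gas phase comes to 40.2 kcal/mol at B3LYP-D3(BJ)/def2-SVP, 39.6 kcal/mol at B3LYP-D3(BJ)/6-31G(d), 42.8 kcal/mol at M06-2X/6-311+G(d,p), 40.7 kcal/mol at PBE0-D3(BJ)/def2-SVP and 40.9 kcal/mol at ωB97M-V/def2-TZVP.

B: How far does each one move from the level of the geometries?

A: Start with the same functional and another basis set: in electronic energy in the gas phase, the change from B3LYP-D3(BJ)/def2-SVP to B3LYP-D3(BJ)/6-31G(d)//B3LYP-D3(BJ)/def2-SVP moves the barrier, counted from the reactant at its lowest located minimum, by 0.6 kcal/mol: the two values count as about the same.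

B: The next one?

A: For the second functional, in electronic energy in the gas phase, the change from B3LYP-D3(BJ)/def2-SVP to PBE0-D3(BJ)/def2-SVP//B3LYP-D3(BJ)/def2-SVP moves the barrier, counted from the reactant at its lowest located minimum, by 0.5 kcal/mol: the two values count as about the same.

B: And the third?

A: Here, in electronic energy in the gas phase, the change from B3LYP-D3(BJ)/def2-SVP to M06-2X/6-311+G(d,p)//B3LYP-D3(BJ)/def2-SVP raises the barrier, counted from the reactant at its lowest located minimum, by 2.6 kcal/mol.

B: Where does the step lead?

A: The path has a reaction energy of -10.9 kcal/mol between the minima at the two ends of the path, in electronic energy at B3LYP-D3(BJ)/def2-SVP in the gas phase. The step has a reaction energy of -13.3 kcal/mol between the minima at the two ends of the path, in electronic energy at ωB97M-V/def2-TZVP//B3LYP-D3(BJ)/def2-SVP in the gas phase.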